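I take the step as drawn: `Cl[C:6]1=[CH:3]C[CH:4]=[CH:7]1.CC[C:8](C)=[S:2]>>CC[C@@:8]1(C)[C@@H:4]2C[C@@H:3]([C:6](Cl)=[CH:7]2)[S:2]1`. Two bonds have to form, C4-C8 and C3-S2. C8-S2 drops to a single bond. C4-C7 and C6-C3 each drop to a single bond. C7-C6 rises to a double bond. The step drawn here, read from left to right, is a hetero-Diels-Alder reaction of a diene with a thiocarbonyl compound.

Now I read the partners. In the ring of `Cl[C:6]1=[CH:3]C[CH:4]=[CH:7]1`, C3 and C4 are the ends of the diene, and one methylene carbon links them. The chlorine is bonded to C6, the neighbour of C3. In `CC[C:8](C)=[S:2]`, C8 carries a methyl group and an ethyl group, and S2 is its remaining neighbour. The labels settle the pairing: C8 goes to C4, and S2 goes to C3. I check this against the product, `CC[C@:8]1(C)[S:2][C@H:3]2C[C@@H:4]1[CH:7]=[C:6]2Cl`. The chlorine is still on C6, the double bond now joins C6 and C7, and the methylene carbon is a one-atom bridge between C3 and C4. A second bridge runs through S2 and C8. At the transition state the reacting atoms form a ring of six atoms, and the shape is endo, with ethyl as the reference group.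

That maps the atoms. The height is still open. How high does the saddle point stand? From which zero do I count it? What becomes of that number when the structures stay and the level changes?

I commit to one convention now: unless something else is named, barriers are counted from the separated molecules and given in electronic energy, in the gas phase, at ωB97M-V/def2-TZVP//B3LYP-D3(BJ)/def2-SVP. For this saddle point the calculation gives a barrier that comes to 10.0 kcal/mol in electronic energy above the separated molecules at ωB97M-V/def2-TZVP//B3LYP-D3(BJ)/def2-SVP in the gas phase.

Next I hold the structures and vary the level. One set of structures, the saddle point and the minima on both sides as optimised at B3LYP-D3(BJ)/def2-SVP, gives a barrier in electronic energy above the separated molecules in the gas phase of 4.3 kcal/mol at B3LYP-D3(BJ)/def2-SVP, 5.6 kcal/mol at PBE0-D3(BJ)/def2-TZVP, 11.4 kcal/mol at ωB97X-D/6-311+G(d,p), 13.1 kcal/mol at ωB97X-D/def2-TZVP and 10.0 kcal/mol at ωB97M-V/def2-TZVP. I take the shifts against the geometry's own level one at a time. Going from B3LYP-D3(BJ)/def2-SVP to PBE0-D3(BJ)/def2-TZVP//B3LYP-D3(BJ)/def2-SVP, in electronic energy in the gas phase, raises the barrier, counted from the separated molecules, by 1.3 kcal/mol. Next, going from B3LYP-D3(BJ)/def2-SVP to ωB97X-D/6-311+G(d,p)//B3LYP-D3(BJ)/def2-SVP, in electronic energy in the gas phase, raises the barrier, counted from the separated molecules, by 7.1 kcal/mol. Then, going from B3LYP-D3(BJ)/def2-SVP to ωB97X-D/def2-TZVP//B3LYP-D3(BJ)/def2-SVP, in electronic energy in the gas phase, raises the barrier, counted from the separated molecules, by 8.8 kcal/mol.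

That leaves where the step leads. The path has a -19.3 kcal/mol reaction energy in electronic energy between the minima at the two ends of the path at B3LYP-D3(BJ)/def2-SVP in the gas phase. The calculation reports a -24.2 kcal/mol reaction energy in electronic energy between the minima at the two ends of the path at ωB97M-V/def2-TZVP//B3LYP-D3(BJ)/def2-SVP in the gas phase.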